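Two bonds change in `N1(CC[N:4](Cc2n3cnc(C)cc3nc2C)CC1)c1ccccc1.C[CH2:2][Br:9]>>c1cccc(c1)N1CC[N+:4](Cc2n3cnc(C)cc3nc2C)(CC1)[CH2:2]C.[Br-:9]`: N4-C2 forms and C2-Br9 breaks. What are you looking at? The substrate holds a saturated ring with two nitrogens in it. One of them, N4, bears a methylene group tied to the fused bicyclic part of the molecule; the other bears a phenyl group. In the product N4 is bonded to four carbons and carries a formal positive charge, and Br9 stands alone as bromide. Each step is a displacement of halide from an alkyl halide by a tertiary amine.

Now make one change. Replace the bromoethane by the allyl bromide, `[CH2:2]([Br:9])C=C`. What is different? C2 is the reacting carbon in both partners, and the change sits right beside it: C2 bears a methyl group in the bromoethane and a vinyl group in the allyl bromide. The substrate stays as it was, and N4 and Br9 are outside the change.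

That leaves you two questions. How high is the barrier in each member? And how do N4-C2 and C2-Br9 look at each transition state?

For the energies, the zero is the two partners' complex, with gas-phase electronic energy, unless noted. The origin of the energies and geometries is a neural network potential named OrbMol v2. In the calculation, going from the allyl bromide member to the bromoethane member raises the barrier by 6.5 kcal/mol, from 29.1 kcal/mol to 35.6 kcal/mol. The path was traced from a single initial conformer.

Now take each transition state, one bond at a time. You ask about N4-C2, the new bond at C2, and then about C2-Br9, the bond that is lost at C2. How do the two distances compare between the members? The two members are about the same in the N4-C2 distance and the C2-Br9 distance, all at the saddle point. The potential was trained to match ωB97M-V with def2-TZVPD.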